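A forecaster given this case could see two structures, the bonds that change, the level of theory and the medium; it could see no number from the calculation, neither an energy nor a length nor a charge. The drawn step is `CC(=O)c1cc[n:7]cc1.C[CH2:9][Br:1]>>CC(=O)c1cc[n+:7]([CH2:9]C)cc1.[Br-:1]`. The step drawn here, read from left to right, is a Menshutkin-type alkylation of an azine at nitrogen by an alkyl halide. Partner A is `CC(=O)c1cc[n:7]cc1`, which bears N7, and partner B is `C[CH2:9][Br:1]`, which bears Br1 and C9.

The drawing settles the connectivity. The ring of partner A has six atoms, one of them N7, and an acetyl group stands on the ring carbon opposite N7. In partner B, C9 is a methylene carbon bonded to Br1 and to a methyl group. N7-C9 forms and C9-Br1 breaks, which leaves the ring nitrogen with an ethyl group and a formal positive charge, and leaves bromide as a separate anion. What the drawing leaves open is the height of the barrier, the lengths of the two changing bonds at the transition state and the look of that state.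

The forecaster pictured N7 attacking C9 from the backside and pushing out bromide in a single bimolecular event. It reasoned that the acetyl group would pull density away from N7 and make the lone pair a weaker nucleophile. The forecaster expected this to raise the barrier somewhat. The methyl group on C9 should slow the attack slightly. Bromide should be a good leaving group, and the carbon-bromine bond should break readily. The forecaster inferred an estimate of the barrier in electronic energy from these points. The forecaster expected C9-Br1 to be stretched from its rest length at the transition state, and it expected N7-C9 to remain longer than the finished bond. The forecaster concluded that a step somewhat exothermic but demanding in charge separation would pass through a central transition state.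

Now to the computed path. Along the path the bonds change in one stage. The breaking bond is the natural place to begin. The path opens with C9-Br1 measuring 2.00 Å at the reactant end of the path, and the optimised transition state has C9-Br1 measuring 2.51 Å at the transition state. The forecast of 2.45 Å for C9-Br1 was 0.06 Å too short, which counts as a hit.

The new bond is read from the opposite direction, where the path ends with N7-C9 measuring 1.49 Å at the product end of the path, and the computed transition state has N7-C9 measuring 2.22 Å at the transition state. For this distance, the forecast of 2.15 Å for N7-C9 was 0.07 Å too short, which counts as a hit.

Lengths are one measure of bonding, and electron counts offer another. For the extent of bond change, the bond orders are of Wiberg's kind, in the IAO basis and the charges are IAO charges, at B3LYP-D3(BJ)/ma-def2-SVP (with p functions on hydrogen). The saddle structure carries a bond order of 0.29 for N7-C9 at the transition state and a bond order of 0.47 for C9-Br1. N7-C9 stands at 31% of its change in bond order, and C9-Br1 stands at 50% of its change in bond order. The two forming and breaking bonds have made 41% of their change in bond order on average. On the look of the transition state, the blind forecast that the transition state would be central holds: the saddle point is central.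

Charge moves between the partners over the same stretch of the path. Partner A has given up 0.23 e of charge at the transition state, and partner B has taken up 0.23 e of charge at the transition state. Two atoms can be followed individually. The charge of the leaving atom runs from -0.16 e on Br1 at the reactant end of the path to -0.63 e on Br1 at the transition state. The charge of the ring nitrogen runs from -0.30 e on N7 at the reactant end of the path to -0.18 e on N7 at the transition state. Among the frontier orbitals of the separate partners, the gap from the HOMO of partner A to the LUMO of partner B at B3LYP-D3(BJ)/ma-def2-SVP (with p functions on hydrogen), 6.9 eV, is larger than the gap from the HOMO of partner B to the LUMO of partner A at B3LYP-D3(BJ)/ma-def2-SVP (with p functions on hydrogen), 5.3 eV.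

The energies come next. For these, the level is ωB97M-V/def2-TZVP//B3LYP-D3(BJ)/ma-def2-SVP (with p functions on hydrogen) in a conductor-like polarizable continuum model of acetonitrile and the energies are given in electronic energy, unless something else is named; a barrier is counted from the separated molecules; the geometries were optimised in that medium too. The barrier can be split between the two partners and their mutual interaction. The 0.2 kcal/mol of electronic energy to distort partner A, the 19.4 kcal/mol of electronic energy to distort partner B and the electronic interaction energy of -7.4 kcal/mol between them add up to the barrier of 12.2 kcal/mol in electronic energy above the separated molecules at B3LYP-D3(BJ)/ma-def2-SVP (with p functions on hydrogen) in a conductor-like polarizable continuum model of acetonitrile.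

The medium enters the energy as well, and three continuum media can be compared on one set of geometries. Going from the gas phase to a conductor-like polarizable continuum model of dichloromethane at B3LYP-D3(BJ)/ma-def2-SVP (with p functions on hydrogen), both on the geometries optimised in a conductor-like polarizable continuum model of acetonitrile, in electronic energy, lowers the barrier, counted from the separated molecules, by 7.3 kcal/mol. Going from the gas phase to a conductor-like polarizable continuum model of acetonitrile at B3LYP-D3(BJ)/ma-def2-SVP (with p functions on hydrogen), both on the geometries optimised in a conductor-like polarizable continuum model of acetonitrile, in electronic energy, lowers the barrier, counted from the separated molecules, by 8.3 kcal/mol. Going from the gas phase to a conductor-like polarizable continuum model of water at B3LYP-D3(BJ)/ma-def2-SVP (with p functions on hydrogen), both on the geometries optimised in a conductor-like polarizable continuum model of acetonitrile, in electronic energy, lowers the barrier, counted from the separated molecules, by 8.5 kcal/mol.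

Between the two ends of the step, the calculation places a reaction energy of -15.9 kcal/mol in electronic energy between the separate, relaxed molecules of the two sides at ωB97M-V/def2-TZVP//B3LYP-D3(BJ)/ma-def2-SVP (with p functions on hydrogen) in a conductor-like polarizable continuum model of acetonitrile. As for the height of the barrier across the functionals, the barrier in electronic energy above the separated molecules in a conductor-like polarizable continuum model of acetonitrile, always with the saddle point and the minima on both sides as optimised at B3LYP-D3(BJ)/ma-def2-SVP (with p functions on hydrogen), comes to 12.2 kcal/mol at B3LYP-D3(BJ)/ma-def2-SVP (with p functions on hydrogen), 13.1 kcal/mol at B3LYP-D3(BJ)/def2-TZVP, 18.3 kcal/mol at M06-2X/def2-TZVP, 16.2 kcal/mol at PBE0-D3(BJ)/def2-TZVP and 17.7 kcal/mol at ωB97M-V/def2-TZVP. The blind forecast of 22.0 kcal/mol for the barrier in electronic energy above the separated molecules at ωB97M-V/def2-TZVP//B3LYP-D3(BJ)/ma-def2-SVP (with p functions on hydrogen) in a conductor-like polarizable continuum model of acetonitrile was 4.3 kcal/mol too high.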